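Question: for `c1cccc(c1)C(c1ccccc1)N1C[C@@H]2O[C@@](c3ccccc3)(O[C@H]2C(=O)NC[C:4]#[CH:1])C1.C1CCCCC1[N:2]=[N+:6]=[N-:9]>>[c:4]1([n:9][n:6][n:2]([cH:1]1)C1CCCCC1)CNC(=O)[C@@H]1O[C@@]2(O[C@H]1CN(C2)C(c1ccccc1)c1ccccc1)c1ccccc1`, how high is the barrier, and how long are the forming bonds C1-N2 and C4-N9 at the saddle point?

The forecaster thought that the alkyne was unactivated. It reasoned that the methylene spacer would insulate the triple bond from the amide carbonyl, so no real electronic push or pull should arise. It judged the azide to be a simple alkyl azide. The forecaster concluded that the cost should lie mostly in distorting both partners, above all in bending the azide. It expected a barrier close to that of a small alkyl azide adding to a simple terminal alkyne. The forecaster reasoned that the large substrate could bind the azide in the reactants. It expected some of that contact to be lost at the ordered transition state, and that loss should add a little to the barrier. The forecaster reasoned that C1 bore only hydrogen and could approach N2 closely. It expected C1-N2 to be the shorter of the two forming bonds. The forecaster thought that the substituent on C4 would make its contact with N9 looser, so C4-N9 should be the longer. The forecaster was shown the drawings, the changing bonds, the method and what was asked, but no number.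

As drawn, the step is a cycloaddition of an azide to a terminal alkyne that gives the 1,4-triazole.

The drawing can be read directly. In the substrate, C1 bears hydrogen and C4 bears a methylene group on the amide nitrogen. N2, N6 and N9 make up the azide chain, and the cyclohexane ring stands on N2. Two bonds form, C1-N2 and C4-N9. The amide and everything beyond it are drawn the same on both sides.

Behind the energies and structures stands a neural network potential, OrbMol v2. The potential stands in for ωB97M-V with def2-TZVPD. A small network taught on related steps at the potential's target DFT level corrected both geometries and energies.

Turning to the energies, the zero is the partners' complex, with gas-phase electronic energy.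

For the step as a whole the computation shows a -72.2 kcal/mol reaction energy from the first minimum to the last. The reactants face a 24.2 kcal/mol barrier. The blind forecast of 23.0 kcal/mol for the barrier proved 1.2 kcal/mol too low. The start is one located arrangement of the partners, in one conformer, which need not be the lowest.

Now the bonds. The charges and the Wiberg bond orders were taken from GFN2-xTB. The computed order goes down for C1-C4, N2-N6 and N6-N9. These bonds show a C1-C4 bond order of 2.56 in the transition structure, an N2-N6 bond order of 1.45 and an N6-N9 bond order of 2.11.

On the side of C1 stands a C1-N2 bond order of 0.29, with C1-N2 measuring 2.09 Å at the saddle point. The guess of 2.12 Å for C1-N2 ended up 0.03 Å too long.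

The other forming bond has a C4-N9 bond order of 0.28, with C4-N9 at 2.15 Å at the transition state. The forecast of 2.26 Å for C4-N9 lay 0.11 Å too long.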